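Start with what the forecaster could see, and put yourself in its seat. It saw the structures, the bonds that change, the level of theory and the medium. It saw no energy, no length and no charge from the calculation. Here is the step it was handed: `Clc1ccc([C:4]#[N+:1][S-:7])cc1.C[C:2](C=O)=[CH2:8]>>C[C@@:2]1(C=O)[S:7][N:1]=[C:4](c2ccc(Cl)cc2)[CH2:8]1`.

The step drawn here, read from left to right, is a 1,3-dipolar cycloaddition of a nitrile sulfide to an alkene. To keep the names straight, partner A is `[S-:7][N+:1]#[C:4]c1ccc(Cl)cc1`, which bears N1, C4 and S7, and partner B is `[CH2:8]=[C:2](C)C=O`, which bears C2 and C8.

What can you read off these drawings? In partner A the chain runs from the chlorophenyl ring through C4 and N1 to S7. N1 carries the formal positive charge and S7 the formal negative one. In partner B, C2 carries a methyl group and an aldehyde group, and C8 is a methylene end joined to C2 by a double bond. Which bonds must change? C4-C8 forms and S7-C2 forms. C8-C2 drops to a single bond, and C4-N1 goes from the triple bond of partner A to the double bond of the product. The product is drawn with a five-membered ring. Sulfur, nitrogen and three carbons make up that ring.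

So what would someone reason from this much alone? The forecaster judged partner A a reactive dipole and partner B an activated alkene. The height of the barrier was expected to rest on those two judgments. The forecaster mistook the carbon C4 for the nucleophilic end, which in a nitrile sulfide is the sulfur, and so reasoned that C4 should meet the electron-poor end carbon C8 readily. It expected C8 to be the open end of the alkene. It reasoned that the large soft sulfur S7 would stay at a greater distance from C2. That carbon should be harder to reach with its methyl and aldehyde groups on it. The forecaster concluded that the transition state would sit early on the path, before the ring had closed.

Now open the calculation. What does the optimised saddle point look like? It has C4-C8 measuring 2.24 Å at the transition state, and the forecast of 2.20 Å for C4-C8 is 0.04 Å shorter than the calculated value and counts as a hit. Across the sulfur side the structure shows S7-C2 measuring 2.89 Å, and the forecast of 2.60 Å for S7-C2 is 0.29 Å shorter than the calculated value. Where do these contacts end up? The finished ring has C4-C8 measuring 1.52 Å at the product end of the path and S7-C2 measuring 1.88 Å.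

Lengths are one ruler, and bond orders are another. Bond orders are Wiberg bond orders in the IAO basis and charges are IAO charges, at B3LYP-D3(BJ)/def2-SVP. The two new bonds carry a bond order of 0.28 for C4-C8 at the transition state and a bond order of 0.16 for S7-C2. Beside them stand a bond order of 2.12 for C4-N1 and a bond order of 1.60 for C8-C2. C4-C8 stands at 28% of its change in bond order, and S7-C2 stands at 17% of its change in bond order. On average the two forming bonds stand at 23% of their change in bond order. The calculation also reports a synchronicity of 0.76 at the transition state. The path runs in one stage. How far along that path is the saddle point? The blind forecast that the transition state would be early holds: the saddle point is early.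

What about the electrons? Partner A has given up 0.08 e of charge at the transition state, and partner B has taken up 0.08 e of charge at the transition state. Look at sulfur: you have S7 with a charge of -0.10 e at the reactant end of the path and then S7 with a charge of 0.05 e at the transition state.

Now the energies: unless something else is named, an energy here is an electronic energy at PBE0-D3(BJ)/def2-TZVP on geometries from B3LYP-D3(BJ)/def2-SVP in the gas phase, and a barrier is counted from the separated molecules. Which filled orbital meets which empty one across the smaller gap? The gap from the HOMO of partner B to the LUMO of partner A at B3LYP-D3(BJ)/def2-SVP, 5.0 eV, is larger than the gap from the HOMO of partner A to the LUMO of partner B at B3LYP-D3(BJ)/def2-SVP, 4.0 eV. What does it cost to bring the two partners into shape, and what does their contact pay back? The 11.3 kcal/mol of electronic energy to distort partner A, the 7.1 kcal/mol of electronic energy to distort partner B and the electronic interaction energy of -15.6 kcal/mol between them add up to the barrier of 2.8 kcal/mol in electronic energy above the separated molecules at B3LYP-D3(BJ)/def2-SVP in the gas phase. For the whole step, the calculation gives a reaction energy of -48.8 kcal/mol in electronic energy between the separate, relaxed molecules of the two sides at PBE0-D3(BJ)/def2-TZVP//B3LYP-D3(BJ)/def2-SVP in the gas phase.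

And the height of the climb itself? In the calculation, with the saddle point and the minima on both sides kept as optimised at B3LYP-D3(BJ)/def2-SVP, the barrier in electronic energy above the separated molecules in the gas phase comes to 2.8 kcal/mol at B3LYP-D3(BJ)/def2-SVP, 8.5 kcal/mol at M06-2X/6-311+G(d,p), 9.2 kcal/mol at ωB97X-D/6-311+G(d,p), 10.1 kcal/mol at ωB97X-D/def2-TZVP and 5.0 kcal/mol at PBE0-D3(BJ)/def2-TZVP. The blind forecast of 12.0 kcal/mol for the barrier in electronic energy above the separated molecules at PBE0-D3(BJ)/def2-TZVP//B3LYP-D3(BJ)/def2-SVP in the gas phase lies 7.0 kcal/mol over the calculated value.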